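`N[C:2](O)=[O:7].C[CH:4](C)[OH:9]`

An amino group and a hydroxyl group sit on C2, the carbonyl carbon of carbamic acid, and two methyl groups and one hydrogen sit on C4, the carbon that carries the hydroxyl oxygen O9 in isopropyl alcohol: `N[C:2](O)=[O:7].C[CH:4](C)[OH:9]>>C[CH:4](C)[O:7][C:2](N)(O)[OH:9]`. The bonds that change in this step: two carbon-oxygen bonds form, a carbon-oxygen bond breaks and a carbon-oxygen double bond becomes a single bond; the members of its class, steps that start from two molecules, drawn from a public data set and recomputed here, share this pattern. For the class it counts which bonds change and which of them share an atom, nothing else in the molecules; no member has more than 10 non-hydrogen atoms. Neither molecule carries a formal charge as drawn. C2 has three neighbours, the nitrogen, the hydroxyl oxygen and O7, and O7 is joined to C2 by a double bond and to nothing else. O9 is joined to C4 and to its hydrogen. The C4-O9 bond breaks, and O9 goes over to C2 as the O9-C2 bond forms. The new C4-O7 bond gives O7 a second neighbour, and C2-O7 drops to a single bond. At the saddle point C2, O7, C4 and O9 form a ring of four atoms. The product is one molecule in which O7 links the isopropyl group to C2 as an ether oxygen, O9 is a new hydroxyl group on C2, and C2 bears nitrogen and three oxygens on single bonds. Counted from the separated molecules: electronic energies, gas phase, geometries from B3LYP-D3(BJ)/def2-SVP throughout. -5.4 kcal/mol: by so much this step's barrier moves from B3LYP/def2-SVP, 79.9 kcal/mol, to B3LYP-D3(BJ)/def2-SVP, 74.5 kcal/mol. Eight of ten of the 102 steps of its class computed alike show a move between -6.0 kcal/mol and -3.7 kcal/mol, with a median of -4.5 kcal/mol: this step lies inside that span. For a next step of this class computed alike, add the class's median to its barrier at B3LYP/def2-SVP and allow 1.5 kcal/mol either way for the barrier at B3LYP-D3(BJ)/def2-SVP: eight of ten or more of the counted steps lay inside. With nothing added this step's barriers at B3LYP/def2-SVP and at B3LYP-D3(BJ)/def2-SVP lie 5.4 kcal/mol apart; adding the median gives 75.4 kcal/mol and leaves 0.9 kcal/mol: within the allowance. This step belongs to the 102 steps counted.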